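Bonds come first, read off the drawing. The step is `C/[N:1]=[C:8](\C)[CH-:4][N+:3]#[C:2]c1ccoc1>>C[n:1]1[c:8](C)[cH:4][n:3][c:2]1-c1ccoc1`. C2-N1 has to form, and nothing is drawn as breaking. The chain runs N1, C8, C4, N3, C2, so C2-N1 closes it. The ring on the right has five atoms. N3 carries a formal positive charge and C4 a formal negative charge, and the right side carries no formal charges. On the left, C2-N3 is drawn triple, C8-N1 double and C4-C8 single. Each of these ends up as a ring bond.

The step drawn here, read from left to right, is a ring closure of a C-imidoyl nitrile ylide to an imidazole.

Now I have two open questions. How high is the saddle point between these two ends? And when I say "the barrier", which number do I mean?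

I fix my reference: unless something else is named, an energy here is an electronic energy at ωB97M-V/def2-TZVP on geometries from B3LYP-D3(BJ)/def2-SVP in the gas phase, and a barrier is counted from the minimum at the reactant end of the path. On that footing, the calculation places the saddle point at a barrier of 1.2 kcal/mol in electronic energy above the minimum at the reactant end of the path at ωB97M-V/def2-TZVP//B3LYP-D3(BJ)/def2-SVP in the gas phase.

I take the kinds of energy one at a time. Zero-point energy comes in, and I write down a barrier of 1.0 kcal/mol in electronic energy with zero-point energy above the minimum at the reactant end of the path at ωB97M-V/def2-TZVP//B3LYP-D3(BJ)/def2-SVP in the gas phase.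

The enthalpy of activation is the difference in heat content between the saddle point and the reactant minimum, with vibrational, rotational and translational terms included. For this ring closure I have a barrier of 0.5 kcal/mol in enthalpy above the minimum at the reactant end of the path at ωB97M-V/def2-TZVP//B3LYP-D3(BJ)/def2-SVP in the gas phase.

Free energy is my next stop, and with every mode treated as harmonic I note a barrier of 1.9 kcal/mol in free energy (harmonic, 1 atm) above the minimum at the reactant end of the path at ωB97M-V/def2-TZVP//B3LYP-D3(BJ)/def2-SVP in the gas phase.

Then I turn to the low modes. Treating them differently, I note a barrier of 1.7 kcal/mol in free energy (low modes after Grimme, 1 atm) above the minimum at the reactant end of the path at ωB97M-V/def2-TZVP//B3LYP-D3(BJ)/def2-SVP in the gas phase.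

The standard state is the last setting I touch. With those same low modes, I arrive at a barrier of 1.7 kcal/mol in free energy (low modes after Grimme, 1 M) above the minimum at the reactant end of the path at ωB97M-V/def2-TZVP//B3LYP-D3(BJ)/def2-SVP in the gas phase. I go back to harmonic modes at this standard state and note a barrier of 1.9 kcal/mol in free energy (harmonic, 1 M) above the minimum at the reactant end of the path at ωB97M-V/def2-TZVP//B3LYP-D3(BJ)/def2-SVP in the gas phase.

Where does the step lead? The geometry level gives a reaction energy in electronic energy between the minima at the two ends of the path at B3LYP-D3(BJ)/def2-SVP in the gas phase that comes to -62.4 kcal/mol. The step has a reaction energy in electronic energy between the minima at the two ends of the path at ωB97M-V/def2-TZVP//B3LYP-D3(BJ)/def2-SVP in the gas phase that comes to -67.9 kcal/mol.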